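The bonds to make and break carry their atom labels in the drawing of the reaction: `C[C:3](=[O:1])[O:9][CH2:4][CH2:7]c1ccco1>>C[C:3]([OH:1])=[O:9].c1coc([CH:7]=[CH2:4])c1`. As drawn, from left to right, this step is an ester pyrolysis (syn elimination of an acid from a carboxylic or carbonic ester). One bond forms, H7-O1, and two break, H7-C7 and C4-O9.

The starting material, `CC(=O)OCCc1ccco1`, is an ester of acetic acid. Its alcohol part is a two-carbon chain that ends in a furan ring. The products are acetic acid, `CC(=O)O`, and a furan ring carrying a vinyl group, `C=Cc1ccco1`.

Going through the atoms from the acid end, C3 is the carbonyl carbon of the ester and carries a methyl group. It holds O1 by a double bond and O9 by a single bond. O9 is the ester oxygen, and its other neighbour is C4, a methylene carbon. C4 is joined to C7, a second methylene carbon, and C7 is joined to the furan ring. H7 is one of the two hydrogens on C7. The furan ring has five atoms, four carbons and one oxygen, and it is attached through the ring carbon next to the ring oxygen. So C4 bears two hydrogens, the ester oxygen O9 and C7, while C7 bears H7, a further hydrogen, C4 and the furan ring.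

Now the bond changes. H7 moves from C7 to O1: the H7-C7 bond breaks and the H7-O1 bond forms. At the other end of the ester group the C4-O9 bond breaks. C7-C4 rises to a double bond, the vinyl group of the product, with the furan ring on C7 and a terminal methylene at C4. O9-C3 rises to a double bond and C3-O1 drops to a single bond: O1 carries the hydrogen in the acid, and O9 is the carbonyl oxygen there. The furan ring and the methyl group take part in none of these bond changes. At the saddle point the reacting atoms O1, C3, O9, C4, C7 and H7 form a ring of six atoms.

How far a bond has come means the share that it has made of its change in Wiberg bond order between the path's two ends; energies are electronic, at B3LYP-D3(BJ)/def2-SVP, in the gas phase, counted from the minimum at the reactant end of the path. The step has a barrier of 45.7 kcal/mol and a reaction energy of +8.8 kcal/mol. The saddle point has H7-O1 at 1.24 Å (bond order 0.42), H7-C7 at 1.38 Å (bond order 0.40) and C4-O9 at 1.87 Å (bond order 0.47). 53%: so far, on the mean, the three forming and breaking bonds have come at the saddle point; over 208 steps of the class, computed alike, the median is 53%, and the middle eight tenths run from 50% to 55%: this step lies inside that span. These steps split at their median reaction energy, +8.8 kcal/mol: the less uphill half has its saddle points at a median of 52%, the other half at 53%: within a point of each other: in this class the two halves do not part; this step is of the less uphill half. Over 154 classes computed alike the classes' saddle points lie at a median of 26% in the most downhill third of the classes, by their median reaction energies (-108.0 kcal/mol to -35.0 kcal/mol), of 39% in the middle third and of 51% in the third at the uphill end (-10.0 kcal/mol to +38.3 kcal/mol); this step's class, at +8.8 kcal/mol, stands in the last third; for related steps textbooks know this direction, the more downhill the earlier the saddle point, as the Hammond postulate. In this step's class the bonds have come within 3 points of the class's median in eight of ten or more of the steps: so much to allow for on a next step of the class.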